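`NC(=O)[CH:1]=[CH2:4].O=[N+]([O-])c1cccc([C:3](=[O:6])[O:2][OH:8])c1>>NC(=O)[C@H:1]1[CH2:4][O:8]1.O=[N+]([O-])c1cccc([C:3]([OH:6])=[O:2])c1`

`FC(F)(F)[CH:1]=[CH2:4].O=[N+]([O-])c1cccc([C:3](=[O:6])[O:2][OH:8])c1>>FC(F)(F)[C@H:1]1[CH2:4][O:8]1.O=[N+]([O-])c1cccc([C:3]([OH:6])=[O:2])c1`

The two reactions drawn here belong to one class: read from left to right, each is an epoxidation of an alkene by a peracid (the Prilezhaev reaction).

What stays the same in both reactions is the oxidant and the set of atoms that react. The oxidant is a peracid on a benzene ring that also carries a nitro group, meta to the peracid carbon C3. C3 bears the carbonyl oxygen O6 and the singly bonded O2; O2 is joined to O8, and O8 carries H8. The alkene partner in each case has a terminal double bond, C4-C1: C4 is a methylene end, and C1 bears one hydrogen and the group that varies.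

The changes of bonding, as drawn, are common to the two reactions. O8 forms new bonds to C4 and to C1, and O8-O2 breaks. O8-H8 breaks and H8-O6 forms. C4-C1 drops to a single bond, O2-C3 rises to a double bond, and C3-O6 drops to a single bond.

The one group that is changed stands on C1. The carbamoyl member has a carbamoyl group there, its carbon bearing a carbonyl oxygen and an amino group; the trifluoromethyl member has a carbon bearing three fluorines. In both, the group sits directly on an atom that takes up a new bond to O8, and its own atoms are outside the drawn changes.

Each reaction yields a three-membered ring of C1, C4 and O8, an epoxide that keeps the varied group on C1, along with the carboxylic acid derived from the peracid, in which O6 now bears the former H8.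

For either member a barrier is the height above the separated molecules; a gap is called only where it is larger than 1.0 kcal/mol; the energies in both media rest on the geometries optimised in the gas phase; the barriers are told in electronic energy, all of them at B3LYP-D3(BJ)/def2-SVP.

In the gas phase the calculation gives 11.9 kcal/mol for the carbamoyl member and 16.5 kcal/mol for the trifluoromethyl member; the carbamoyl member's is the lower by 4.6 kcal/mol.

In a conductor-like polarizable continuum model of toluene the barrier is 12.8 kcal/mol for the carbamoyl member and 15.8 kcal/mol for the trifluoromethyl member: the carbamoyl member has the lower one, by 3.0 kcal/mol.

With the change of medium the carbamoyl member's barrier moves by +0.9 kcal/mol and the trifluoromethyl member's by -0.7 kcal/mol; the gap, the trifluoromethyl member's barrier less the carbamoyl member's, goes from +4.6 kcal/mol to +3.0 kcal/mol: a move of 1.6 kcal/mol.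

Across 549 counted pairs of 402 reactions in this class, a gap moves by 0.3 kcal/mol in the median where a barrier moves by 0.8 kcal/mol (sizes alone), and by 0.7 kcal/mol or less in eight pairs of ten; where the gap is called in the gas phase, in 388 pairs, the order holds in the conductor-like model of toluene in 357, turns in none and is too close to call in 31; this pair is among those counted.

With a further pair of the class in view, the gap in the conductor-like model of toluene is usually found within 0.7 kcal/mol of the gap in the gas phase; a single barrier is another matter: its median move, 0.8 kcal/mol, is at least twice the gap's, 0.3 kcal/mol; these numbers are on the change of medium alone, not on how true the continuum model is.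

This pair's gap moves by 1.6 kcal/mol, beyond the 0.7 kcal/mol that eight of ten keep; the carbamoyl member has the lower barrier in the gas phase and in the conductor-like model of toluene alike: the order holds.

How often such an estimate holds was counted on some computed cases of the class; for further cases it may hold less often.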